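As drawn, the groups on or next to the reacting atoms can be named one by one. In the azide `C[Si](C)(C)C[N:7]=[N+:9]=[N-:6]`, N7 carries a methylene group, and that methylene carries a trimethylsilyl group, which places the silicon atom two bonds from N7. N9, the central nitrogen of the azide, bears the formal positive charge and has no substituent. N6, the terminal nitrogen, bears the formal negative charge and also has no substituent. The second molecule, `C[C:3]#[C:5]Br`, is an alkyne with a bromine atom on its triple bond: C3 carries a methyl group and C5 carries the bromine. Each carbon of the triple bond thus holds one substituent, and the two substituents differ.

The reaction, `C[Si](C)(C)C[N:7]=[N+:9]=[N-:6].C[C:3]#[C:5]Br>>C[Si](C)(C)C[n:7]1[n:9][n:6][c:3](C)[c:5]1Br`, joins the two ends of the azide chain to the two carbons of the alkyne. Two new bonds form, N7-C5 and N6-C3, and no bond breaks. At the transition state, the reacting atoms form a ring of five atoms. The former triple bond C5-C3 and the azide bonds N7-N9 and N9-N6 all end up as bonds of the new ring.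

The product `C[c:3]1[n:6][n:9][n:7](C[Si](C)(C)C)[c:5]1Br` is a triazole, a ring of five atoms: three nitrogens in a row and two carbons. The trimethylsilylmethyl group remains on N7, now a ring nitrogen, and its silicon atom lies outside the ring, joined to it through the methylene carbon. The bromine remains on C5, the ring neighbour of N7. The methyl group remains on C3, the ring neighbour of N6. N9 stands between N7 and N6, and neither N9 nor N6 carries a substituent in the product.

For this reaction's class there is a card, counted over 56 reactions that we computed ourselves; as drawn, each is a 1,3-dipolar cycloaddition of an azide to an alkyne, and each has a path that joins its two ends; all of them pair an azide with an internal alkyne or ethyne. A barrier counts from the separated molecules; all energies are electronic, at ωB97M-V/def2-TZVP//B3LYP-D3(BJ)/def2-SVP in the gas phase. Eight of ten barriers of the card lie between 15.1 kcal/mol and 21.6 kcal/mol; the median is 20.0 kcal/mol. How far such an estimate carries, the members show: left out in turn and given the median of the others, they are missed by 2.0 kcal/mol on the mean; for 75% of them the estimate lies within two kcal/mol. This reaction's own estimate, made without it, is 20.0 kcal/mol. Its calculated barrier is 19.6 kcal/mol. Among the card's barriers this one lies inside the span that holds eight of ten. The estimate missed by 0.4 kcal/mol, too high; that is smaller than the card's mean error of 2.0 kcal/mol. At the saddle point, for N7-C5 the card's middle eight tenths run from 2.15 Å to 2.30 Å, the card's estimate is 2.23 Å, the calculated length 2.19 Å; for N6-C3 the card's middle eight tenths run from 2.12 Å to 2.25 Å, the card's estimate is 2.16 Å, the calculated length 2.25 Å. The saddle point is early, judged by how far the bond changes have come.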